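Let us put the step on the board and read it slowly: `CC(C)(C)/[CH:6]=[CH:1]/[CH2:2][SiH3:4]>>CC(C)(C)[C@H:6]([CH:1]=[CH2:2])[SiH3:4]`. We begin with what sits on each reacting atom. On the left, Si4 carries three hydrogens and is bonded to C2, a methylene carbon. C2 is joined to C1, and C1 is joined by the drawn double bond to C6. C6 bears one hydrogen and the tert-butyl group, and across that double bond the tert-butyl group and C2 are drawn on opposite sides. On the right, Si4 still carries its three hydrogens, yet now it stands on C6, next to the tert-butyl group. C6 has become a stereocentre with four different groups on it: hydrogen, silyl, tert-butyl and vinyl. C1 and C2 make up that vinyl group, with C2 as a methylene end. C1 stands between the two other carbons and holds no silicon on either side.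

The step drawn here, read from left to right, is a 1,3-silyl shift of an allylsilane.

Reading the two drawings against each other, Si4-C6 forms and Si4-C2 breaks. C2-C1 rises to a double bond, and C1-C6 drops to a single bond. The tert-butyl group and the three hydrogens on Si4 stay on the atoms that carry them in the drawing.

We fix our terms here. Energies are given in electronic energy at B3LYP-D3(BJ)/def2-SVP in the gas phase and a barrier is counted from the minimum at the reactant end of the path, unless something else is named. Bond orders are Wiberg bond orders in the IAO basis.

Now we walk from the reactant end towards the product end, with our eyes on Si4 and the two carbons that it moves between. Si4 is the atom to watch, with its distances to C6 and to C2. At 25% of the stretch of the path in which the bonds change, the electronic energy at B3LYP-D3(BJ)/def2-SVP in the gas phase is 39.4 kcal/mol above the minimum at the reactant end of the path, with Si4-C6 at 2.52 Å (bond order 0.09), Si4-C2 at 2.06 Å (0.67).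

Where does the transition state lie on this stretch? The transition state comes at 49% of the stretch of the path in which the bonds change. How high is that top? The climb comes out as a barrier of 52.0 kcal/mol in electronic energy above the minimum at the reactant end of the path at B3LYP-D3(BJ)/def2-SVP in the gas phase. Beside it stands a barrier of 49.6 kcal/mol in electronic energy above the minimum at the reactant end of the path at ωB97M-V/def2-TZVP//B3LYP-D3(BJ)/def2-SVP in the gas phase.

At the transition state, how far have the forming and breaking bonds moved in bond order? At the transition state the two forming and breaking bonds stand, on average, at 51% of their change in bond order; under 40% counts as early and over 60% as late, so it is central; the per cent of the stretch measures something else, the place on the way. The path runs in one stage.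

We return to Si4 and read its distances to C6 and C2 once again. At 98% of the stretch of the path in which the bonds change, the electronic energy at B3LYP-D3(BJ)/def2-SVP in the gas phase is 21.0 kcal/mol above the minimum at the reactant end of the path, with Si4-C6 at 1.98 Å (bond order 0.82), Si4-C2 at 2.77 Å (0.06). At 98% of that stretch the path is not yet at its end: the energy there lies 16.8 kcal/mol above the minimum at the product end of the path. The calculation gives a reaction energy that comes to 4.2 kcal/mol in electronic energy between the minima at the two ends of the path at B3LYP-D3(BJ)/def2-SVP in the gas phase.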